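Look at the ring in `C=[C:8]1[O:5][CH2:3]O[N:6]1C` with me. It has five members. C8 carries a methylene group outside the ring and sits between O5 and N6. N6 bears a methyl group and is joined to the unlabelled ring oxygen. C3 is a methylene carbon between that oxygen and O5. What has to happen to reach `C[N:6]1O[CH2:3]1` and `C=[C:8]=[O:5]`? C3-O5 breaks and N6-C8 breaks, which frees C8 and O5 with the methylene group as one product. C3-N6 forms, so N6, the unlabelled oxygen and C3 end up as a ring of three atoms.

What would you say from the drawings alone? A forecaster who saw only the structures tried it. The forecaster reasoned that N6-C8 would be the easiest bond to let go. It reasoned that O5 would support C8 as N6 leaves. The forecaster pictured the freed nitrogen then attacking C3 and pushing out O5. It thought that closing the small ring would be the costly part of the motion, so it expected C3-N6 to come after N6-C8. From this the forecaster concluded that the path would run in two stages over a single barrier. It expected a late transition state, with the ring already open on the nitrogen side. For the barrier it guessed a value from the cost of cutting the nitrogen-carbon bond while the small ring is built.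

Now walk along the computed path. Two conventions come before anything else. On bonding, charges are IAO charges and bond orders are Wiberg bond orders in the IAO basis. On energies, unless something else is named, an energy here is an electronic energy at B3LYP-D3(BJ)/def2-SVP in the gas phase, and a barrier is counted from the minimum at the reactant end of the path.

Where is the top of the climb, and what do the three bonds look like there? Keep your eye on the four reacting atoms, C3, O5, C8 and N6, which form a ring at the saddle point: 39% into the stretch of the path in which the bonds change, the electronic energy at B3LYP-D3(BJ)/def2-SVP in the gas phase stands at 67.7 kcal/mol above the minimum at the reactant end of the path; C3-N6 is 1.81 Å long (bond order 0.51), C3-O5 is 2.32 Å long (0.21), N6-C8 is 1.51 Å long (0.85). Compare the three bond orders for yourself. Regarding position, the blind forecast that the transition state would be late does not hold: judged by how far the bond changes have come, the transition state is central. The guess that the ring would already be open on the nitrogen side does not hold either: N6-C8 is still largely intact.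

How high is that top? The path's own level yields a barrier in electronic energy above the minimum at the reactant end of the path at B3LYP-D3(BJ)/def2-SVP in the gas phase that comes to 67.7 kcal/mol. A single-point energy on the same geometries brings a barrier in electronic energy above the minimum at the reactant end of the path at ωB97M-V/def2-TZVP//B3LYP-D3(BJ)/def2-SVP in the gas phase that comes to 71.0 kcal/mol. As for the height, the blind forecast of 38.0 kcal/mol for the barrier in electronic energy above the minimum at the reactant end of the path at B3LYP-D3(BJ)/def2-SVP in the gas phase came out 29.7 kcal/mol too low.

Which bond still has ground to cover beyond the saddle point? Check each bond's own marker. For the oxygen side, C3-O5 is half changed at 24% of the stretch of the path in which the bonds change. For the nitrogen side, N6-C8 is half changed at 70% of that stretch. Between these two, along the path C3-O5 changes before N6-C8. So the guess that N6 would come free of C8 before O5 was pushed out does not hold. And the new bond against the nitrogen-carbon bond? The blind forecast that N6-C8 would change before C3-N6 along the path does not hold: along the path N6-C8 lags behind C3-N6.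

Does the path pause anywhere on the way? The forecast that the path would run in two stages does not hold: the path runs in one stage.

Finally go to the product end and look at the distance between the two fragments and at the closed small ring: 99% into the stretch of the path in which the bonds change, the electronic energy at B3LYP-D3(BJ)/def2-SVP in the gas phase stands at 32.3 kcal/mol above the minimum at the reactant end of the path; C3-N6 is 1.42 Å long (bond order 0.99), C3-O5 is 2.91 Å long (0.01), N6-C8 is 2.22 Å long (0.17).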